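How high is the barrier of `C[C:7]1=[C:6](Br)[C@@H:3]2[CH:11]=[CH:1][C@H:8]1[C:10](=O)[O:2]2>>O=[C:10]=[O:2].C[c:7]1[cH:8][cH:1][cH:11][cH:3][c:6]1Br`, and how far have its breaking bonds come at the transition state?

On seeing the structures the forecaster reasoned that the bridge made of C10 and O2 would leave as carbon dioxide, and that the carbocycle left behind would become a benzene ring bearing the methyl group and the bromine. The step drawn here, read from left to right, is a retro-Diels-Alder loss of carbon dioxide from the bicyclic adduct of a 2-pyrone and an alkyne. In the reactant the six-membered carbocycle runs through C7, C6, C3, C11, C1 and C8, and a bridge of C10 and O2 spans C8 and C3. C7 carries the methyl group and C6 carries the bromine. The ring has two drawn double bonds, C7-C6 and C1-C11. Two bonds break as drawn, C8-C10 and C3-O2.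

The forecaster expected a strongly exothermic step because a benzene ring and the very stable double bonds of carbon dioxide would appear on the product side. The forecaster concluded that the transition state should therefore come early. The forecaster reasoned that two single bonds would have to be disrupted at once, and that the new ring would be only partly developed at that point. That cost should set the height of the barrier. The forecaster judged C3-O2 to be weaker and more polar than C8-C10, so it expected that bond to be stretched further at the transition state. The forecaster reasoned that negative character would develop on O2, and that the forming carbon dioxide would accommodate it. Positive character on C3 should be stabilised by the neighbouring vinylic system bearing bromine. C8-C10 would trail, and the forecaster guessed a distance for each bond, though the guessed distances stretch C8-C10 further than C3-O2.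

Turning to the calculation, the saddle point has a single imaginary frequency of 574i cm-1, and the path runs in one stage. Barriers are counted from the minimum at the reactant end of the path; unless something else is named they are given in electronic energy, in the gas phase, at ωB97M-V/def2-TZVP//B3LYP-D3(BJ)/def2-SVP. The balance of the step is a reaction energy in electronic energy between the minima at the two ends of the path at ωB97M-V/def2-TZVP//B3LYP-D3(BJ)/def2-SVP in the gas phase that comes to -46.9 kcal/mol. The climb comes out as a 19.9 kcal/mol barrier in electronic energy above the minimum at the reactant end of the path at ωB97M-V/def2-TZVP//B3LYP-D3(BJ)/def2-SVP in the gas phase. The blind forecast of 29.0 kcal/mol for the barrier in electronic energy above the minimum at the reactant end of the path at ωB97M-V/def2-TZVP//B3LYP-D3(BJ)/def2-SVP in the gas phase lies 9.1 kcal/mol over the calculated value.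

The geometry comes next. The optimised reactant has C8-C10 measuring 1.55 Å at the reactant end of the path and C3-O2 measuring 1.46 Å. The saddle point has C8-C10 measuring 1.74 Å at the transition state. The forecast of 2.30 Å for C8-C10 is 0.56 Å longer than the calculated value. The same structure has C3-O2 measuring 1.93 Å. The forecast of 2.05 Å for C3-O2 is 0.12 Å longer than the calculated value and counts as a hit.

How far have the bonds come? Bond orders are Wiberg bond orders in the IAO basis and charges are IAO charges, at B3LYP-D3(BJ)/def2-SVP. For the two bonds that break, the bond order of C8-C10 at the transition state, 0.66, is larger than that of C3-O2, 0.44. The ring bonds drawn single in the reactant include a C8-C1 bond order of 1.11 at the transition state and a C8-C7 bond order of 1.06. On the side of C3 stand a C11-C3 bond order of 1.17 and a C3-C6 bond order of 1.17. The two bonds drawn double in the ring have a C1-C11 bond order of 1.71 and a C7-C6 bond order of 1.63. Inside the leaving fragment the calculation has an O2-C10 bond order of 1.41. C8-C10 has made 28% of its change in bond order, and C3-O2 has made 50% of its change in bond order. On average the two breaking bonds stand at 39% of their change in bond order. The blind forecast that the transition state would be early holds: the saddle point is early.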